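Let us put the step on the board, `C[Si-:5](C)[S@@H+:6]CCc1cccc(F)c1>>C[SiH:5](C)[S:6]CCc1cccc(F)c1`, and name the bonds that matter: Si5-H6 has to form, and S6-H6 has to break. The step drawn here, read from left to right, is a shift of a hydrogen from sulfur to silicon in the Lewis adduct of a silylene with a single thiol molecule, the second half of the insertion into the S-H bond, computed in the gas phase.

Let us read the left-hand side slowly. Si5 carries two methyl groups and a formal negative charge. S6 carries a formal positive charge and is bonded to H6 and to a two-carbon chain, and that chain ends in a phenyl ring with a fluorine at the meta position. On the right-hand side Si5 bears the former H6, and both formal charges are gone. The chain stays on S6, and Si5 and S6 are bonded to each other on both sides of the arrow. H6 is the atom that changes its partner, and it passes between two atoms that are already joined.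

Now to the calculation behind the step. The saddle point and the minima on both sides were optimised at B3LYP-D3(BJ)/def2-SVP, and every other level on our board is a single point on those structures. What do we want to know? How high is the saddle point at each level? Where does the product lie at each level? And how far does each barrier stand from the value at the level of the geometry?

Energies are given in electronic energy at B3LYP-D3(BJ)/def2-SVP in the gas phase and a barrier is counted from the reactant at its lowest located minimum, unless something else is named. For the passage of H6 from S6 to Si5, the calculation finds a barrier of 9.2 kcal/mol in electronic energy above the reactant at its lowest located minimum at B3LYP-D3(BJ)/def2-SVP in the gas phase. Beside it on the board we write a barrier of 9.6 kcal/mol in electronic energy above the reactant at its lowest located minimum at B3LYP/6-31G(d)//B3LYP-D3(BJ)/def2-SVP in the gas phase. The next line carries a barrier of 9.4 kcal/mol in electronic energy above the reactant at its lowest located minimum at PBE0-D3(BJ)/def2-TZVP//B3LYP-D3(BJ)/def2-SVP in the gas phase. Under that we put a barrier of 12.4 kcal/mol in electronic energy above the reactant at its lowest located minimum at M06-2X/def2-TZVP//B3LYP-D3(BJ)/def2-SVP in the gas phase.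

Now we turn to the far end of the path, the structure with the former H6 on Si5. Here the step has a reaction energy of -54.1 kcal/mol in electronic energy between the reactant and the product, each at its lowest located minimum at B3LYP-D3(BJ)/def2-SVP in the gas phase. The second line holds a reaction energy of -56.7 kcal/mol in electronic energy between the reactant and the product, each at its lowest located minimum at B3LYP/6-31G(d)//B3LYP-D3(BJ)/def2-SVP in the gas phase. On the third line we write a reaction energy of -56.3 kcal/mol in electronic energy between the reactant and the product, each at its lowest located minimum at PBE0-D3(BJ)/def2-TZVP//B3LYP-D3(BJ)/def2-SVP in the gas phase. The fourth line holds a reaction energy of -56.2 kcal/mol in electronic energy between the reactant and the product, each at its lowest located minimum at M06-2X/def2-TZVP//B3LYP-D3(BJ)/def2-SVP in the gas phase.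

Back to the saddle point, with the lines of the board in the same order, each set against the value at the level of the geometry. We begin with the second line: going from B3LYP-D3(BJ)/def2-SVP to B3LYP/6-31G(d)//B3LYP-D3(BJ)/def2-SVP, in electronic energy in the gas phase, moves the barrier, counted from the reactant at its lowest located minimum, by 0.4 kcal/mol: the two values count as about the same. On the third line, going from B3LYP-D3(BJ)/def2-SVP to PBE0-D3(BJ)/def2-TZVP//B3LYP-D3(BJ)/def2-SVP, in electronic energy in the gas phase, moves the barrier, counted from the reactant at its lowest located minimum, by 0.2 kcal/mol: the two values count as about the same. And on the fourth line, going from B3LYP-D3(BJ)/def2-SVP to M06-2X/def2-TZVP//B3LYP-D3(BJ)/def2-SVP, in electronic energy in the gas phase, raises the barrier, counted from the reactant at its lowest located minimum, by 3.2 kcal/mol.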